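How high is the barrier when the pyrrolidine attacks this chlorinated ring, and how long are the two changing bonds at the saddle point?

Let us begin with what a forecaster had in hand: the structures, the bonds that change and the setting of the calculation, but none of its numbers. Here is the reaction as drawn: `C(n1cn[c:8]([Cl:7])c1)CCNC([C@@]1(CC1(Br)Br)C)=O.C1CC[NH:4]C1>>N(CCCn1cn[c:8](c1)[NH+:4]1CCCC1)C(=O)[C@]1(C)CC1(Br)Br.[Cl-:7]`. The drawing shows an attack of a neutral amine at a heteroaryl carbon that carries chlorine. The substrate carries a five-membered ring with two nitrogen atoms. A propyl chain joins that ring to an amide, and the amide carries a cyclopropane ring with two bromine atoms. C8 bears Cl7, and N4 is the nitrogen of the pyrrolidine, bonded to one hydrogen. C8-N4 forms and C8-Cl7 breaks. Both reactants are neutral, while on the product side N4 bears a positive formal charge and Cl7 stands as chloride.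

The forecaster reasoned that this step would create charge from neutral partners. It expected that separation of charge to find nothing to ease it in the gas phase. The forecaster judged the imidazole ring a poor electrophile. It reasoned that the alkyl group on the ring nitrogen would add further donation. The forecaster thought that the pyridine-like nitrogen beside C8 would be the only real activation. It thought that the hydrogen on N4 might lean towards the departing Cl7 and hold the developing ion pair together. The amide hydrogen of the flexible arm might offer the chloride some extra stabilisation. Even so, the forecaster expected the creation of charge to make the barrier costly. It reasoned that the ring could not hold the extra charge. The forecaster expected chloride to have to leave substantially at the saddle point, with C8-Cl7 stretched. It expected C8-N4 to be well formed there but longer than in the product.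

Now to the calculation. The source of the energies and structures is a neural network potential named OrbMol v2. Barriers start from the separate molecules, in gas-phase electronic energy. For this attack the calculation arrives at a barrier of 29.3 kcal/mol. The blind guess of 47.0 kcal/mol for the barrier lay 17.7 kcal/mol too high. The path was traced from a single initial conformer.

Next, the transition state itself. GFN2-xTB gave both the charges and the Wiberg bond orders. The two changing bonds show a C8-N4 bond order of 0.46 at the transition state and a C8-Cl7 bond order of 0.69. As for the partners, the pyrrolidine has given up electron density at the transition state, and the substrate has taken up electron density at the saddle point.

Now the lengths, with the bond to nitrogen in view: the optimised structures have a C8-N4 separation of 1.44 Å at the product end and C8-N4 measuring 1.83 Å at the saddle. The guess of 1.65 Å for C8-N4 turned out 0.18 Å too short. The bond to chlorine comes next, with C8-Cl7 measuring 1.71 Å at the path's start and C8-Cl7 measuring 1.97 Å at the saddle point. The guess of 2.40 Å for C8-Cl7 turned out 0.43 Å too long. The potential aims to copy ωB97M-V with def2-TZVPD. To match DFT on steps of this kind, the energy of the saddle point was lowered by three tenths of a kcal/mol.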